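In `O=C/[CH:1]=[CH:8]/c1ccco1.C[C:5](=[O:9])[O:4][OH:2]>>O=C[C@H:1]1[C@H:8](c2ccco2)[O:2]1.C[C:5]([OH:9])=[O:4]`, the bonds C1-O2, C8-O2 and H2-O9 have to form, and the bonds O2-H2 and O2-O4 have to break. As drawn, from left to right, this step is an epoxidation of an alkene by a peracid (the Prilezhaev reaction).

What is the alkene? It is `O=C/[CH:1]=[CH:8]/c1ccco1`, and its double bond joins C1 and C8. Each of these two carbons carries one hydrogen. C1 also bears a formyl group, the aldehyde of the molecule. C8 also bears a furan ring, a five-membered ring of four carbons and one oxygen, attached through the ring carbon next to that oxygen. As drawn, the formyl group and the furan ring stand trans across the double bond.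

What does the peracid bring? It is `C[C:5](=[O:9])[O:4][OH:2]`. C5 bears a methyl group, is double-bonded to O9 and single-bonded to O4. O4 is bonded to O2, and O2 carries H2. O2 is the oxygen that passes to the alkene, and H2 is the hydrogen that passes to O9.

Which bonds change their order? C1-C8 drops to a single bond. O4-C5 rises to a double bond. C5-O9 drops to a single bond.

What is new in the products? The alkene has become `O=C[C@@H:1]1[O:2][C@H:8]1c1ccco1`, with a three-membered ring of C1, C8 and O2. C1 now bears O2 beside its formyl group and hydrogen, and C8 bears O2 beside its furan ring and hydrogen. The peracid has become acetic acid, `C[C:5](=[O:4])[OH:9]`, with the former H2 on O9 and O4 as its carbonyl oxygen.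

Electronic energies in the gas phase, barriers from the separated molecules; both levels on geometries from B3LYP-D3(BJ)/def2-SVP. Between B3LYP-D3(BJ)/def2-SVP and B3LYP-D3(BJ)/def2-TZVP this step's barrier moves by +1.7 kcal/mol: from 15.1 kcal/mol to 16.8 kcal/mol. The class's own record, 149 steps computed alike: a median move of +1.9 kcal/mol, eight of ten from +0.8 kcal/mol to +3.1 kcal/mol: this step lies inside that span. For a next step of this class computed alike: add the class's median to the barrier at B3LYP-D3(BJ)/def2-SVP and allow for 1.2 kcal/mol: so near the sum came to the barrier at B3LYP-D3(BJ)/def2-TZVP in eight of ten or more of these steps. This step's own sum, 17.0 kcal/mol, misses its barrier at B3LYP-D3(BJ)/def2-TZVP by 0.2 kcal/mol: within the allowance.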